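The forecaster thought of a dipole on seeing three connected nitrogens in one of the two molecules. Here is the step as drawn: `C/[N:8]=[N+:5](\C)[N-:7]C1CC1.CO[CH:3]=[CH2:1]>>CO[C@H:3]1[N:7](C2CC2)[N:5](C)[N:8](C)[CH2:1]1`. The step drawn here, read from left to right, is a 1,3-dipolar cycloaddition of an azimine to an alkene. Partner A is `C/[N:8]=[N+:5](\C)[N-:7]C1CC1`, which bears N5, N7 and N8, and partner B is `[CH2:1]=[CH:3]OC`, which bears C1 and C3.

What can be read off the drawing before anything is computed? N5 stands between N7 and N8 and carries a methyl group. N8 also carries a methyl group, N7 carries a cyclopropyl group, and the methoxy group stands on C3, while C1 is the methylene end of the alkene. N8-C1 and N7-C3 are the two bonds that must form, and a ring of five atoms closes. N8-N5 drops to a single bond, and C1-C3 drops to a single bond.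

What would somebody with only these structures say? The forecaster reasoned that the methoxy group would make C1 the electron-rich end of the alkene. It reasoned that the bond to C1 should therefore be the more advanced one at the transition state. The forecaster expected N8-C1 to be the shorter forming bond, with N7-C3 lagging as the longer one. The forecaster judged azimines to be reactive dipoles and vinyl ethers to be good partners for them. The forecaster inferred a figure for the barrier from that pairing. The forecaster judged the cycloaddition to be strongly exothermic, with two sigma bonds gained at the expense of two pi bonds. It concluded that the transition state should come early, with both forming bonds still long.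

To test this, one needs each forming distance, the place of the saddle point on the path and the height of the barrier. Start with the distances, the plainest of the three. The optimised structure has an N8-C1 distance of 2.08 Å at the transition state. The forecast of 2.12 Å for N8-C1 proved 0.04 Å too long, which counts as a hit. The other forming bond needs the same check, and the calculation finds an N7-C3 distance of 2.16 Å. The forecast of 2.40 Å for N7-C3 proved 0.24 Å too long.

A distance tells where two atoms stand, so what of the bonding between them? By bond order is meant the Wiberg bond order in the IAO basis, by charge the IAO charge, at B3LYP-D3(BJ)/def2-SVP. The saddle point carries an N8-C1 bond order of 0.43 at the transition state and an N7-C3 bond order of 0.36. The bonds of the old framework stand at an N8-N5 bond order of 1.27, a C1-C3 bond order of 1.44 and an N5-N7 bond order of 1.23. Is the path a single passage? The path runs in one stage. How far along that passage does the saddle point stand? N8-C1 has covered 43% of the way to its product bond order at the transition state, and N7-C3 has covered 37% of the way to its product bond order. The two forming bonds have made 40% of their change in bond order on average. Beside this stands a synchronicity of 0.93 at the transition state. The blind forecast that the transition state would be early does not hold: the saddle point is central.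

Now for the energies. What follows is enthalpy at ωB97M-V/def2-TZVP on geometries from B3LYP-D3(BJ)/def2-SVP in the gas phase, with each barrier counted from the separated molecules, wherever nothing else is named. What does it cost to deform each molecule into its shape at the saddle point? For the dipole the calculation puts it at an electronic distortion energy of partner A of 18.6 kcal/mol at B3LYP-D3(BJ)/def2-SVP in the gas phase. For the alkene the figure is an electronic distortion energy of partner B of 12.3 kcal/mol at B3LYP-D3(BJ)/def2-SVP in the gas phase. What do the two deformed molecules get back from each other? Their contact brings an electronic interaction energy of -18.6 kcal/mol between the two distorted partners at the transition state at B3LYP-D3(BJ)/def2-SVP in the gas phase. And the overall balance of the step? The ring lies at a reaction energy of -36.1 kcal/mol in enthalpy between the separate, relaxed molecules of the two sides at ωB97M-V/def2-TZVP//B3LYP-D3(BJ)/def2-SVP in the gas phase.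

That leaves the height of the barrier, and a sceptic will ask how much it depends on the method. Level after level on the same structures (the saddle point and the minima on both sides, from B3LYP-D3(BJ)/def2-SVP), the barrier in enthalpy above the separated molecules in the gas phase reads 12.8 kcal/mol at B3LYP-D3(BJ)/def2-SVP, 13.1 kcal/mol at M06-2X/6-31G(d), 16.4 kcal/mol at PBE0-D3(BJ)/def2-TZVP, 17.9 kcal/mol at ωB97X-D/6-311+G(d,p) and 17.9 kcal/mol at ωB97M-V/def2-TZVP. The blind forecast of 17.0 kcal/mol for the barrier in enthalpy above the separated molecules at ωB97M-V/def2-TZVP//B3LYP-D3(BJ)/def2-SVP in the gas phase proved 0.9 kcal/mol too low, which counts as a hit.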